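`CC/[C:3](=[N:8]\C)[O:4][c:7]1ccccc1>>CC[C:3]([N:8](C)[c:7]1ccccc1)=[O:4]`

`C/[N:8]=[C:3](\CC#N)[O:4][c:7]1ccccc1>>C[N:8]([C:3](CC#N)=[O:4])[c:7]1ccccc1`

Each of the two reactions drawn here, read from left to right, is a Chapman rearrangement.

In both reactions the same four atoms carry the change: C3, O4, N8 and C7. Each reactant is a phenyl imidate. C3 is double-bonded to N8, which bears a methyl group, and single-bonded to O4, which links it to C7, a carbon of the phenyl ring. The phenyl ring passes from oxygen to nitrogen within one molecule: C7-N8 forms and C7-O4 breaks. C3-N8 drops to a single bond, and O4-C3 rises to a double bond. The one group that is changed stands on C3. In the ethyl member it is an ethyl group; in the cyanomethyl member it is a methylene carbon bearing a cyano group. C3 neither gains nor loses a neighbour, and it lies next to O4 and N8, the two atoms between which C7 changes partners. Each product is a tertiary amide, with C3 as the carbonyl carbon, O4 as the carbonyl oxygen, and N8 bearing the methyl group and the phenyl ring. The ethyl member gives a propanamide, the cyanomethyl member a cyanoacetamide.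

Both media use one set of geometries, optimised in the gas phase; the two barriers have the same kind of zero: the reactant at its lowest located minimum; a gap is called only where it is larger than 1.0 kcal/mol; all barriers here are electronic energies from one level, B3LYP-D3(BJ)/def2-SVP. In the gas phase one finds a barrier of 40.5 kcal/mol for the ethyl member and of 42.5 kcal/mol for the cyanomethyl member, a gap of 2.0 kcal/mol with the ethyl member as the lower. For the ethyl member the barrier in a conductor-like polarizable continuum model of acetonitrile is 38.3 kcal/mol, for the cyanomethyl member it is 41.5 kcal/mol; the gap is 3.2 kcal/mol, and the lower barrier is the ethyl member's. With the change of medium the ethyl member's barrier moves by -2.2 kcal/mol and the cyanomethyl member's by -1.0 kcal/mol; the gap between the two, counted as the cyanomethyl member's barrier less the ethyl member's, changes from +2.0 kcal/mol to +3.2 kcal/mol, by 1.2 kcal/mol. Among 178 counted pairs that 132 reactions of the class form, a barrier's move has a median size of 2.1 kcal/mol, a gap's move one of 0.7 kcal/mol, and eight of ten gaps move by no more than 1.6 kcal/mol; among the 99 pairs with a called gap in the gas phase the order is the same in the conductor-like model of acetonitrile for 77, the other way round for none and too close to call for 22; the count takes in this pair too. When a further pair of the class is taken up, the gap in the gas phase carries over to the conductor-like model of acetonitrile as it is, within 1.6 kcal/mol in eight cases of ten; a single barrier is another matter: its median move, 2.1 kcal/mol, is at least twice the gap's, 0.7 kcal/mol; none of these numbers says how accurate the continuum model is. This pair's own move of the gap, 1.2 kcal/mol, lies within the 1.6 kcal/mol that covers eight cases of ten; the pair's order holds: the ethyl member has the lower barrier in the gas phase and in the conductor-like model of acetonitrile.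

How often such an estimate holds was counted on some computed cases of the class; for further cases it may hold less often.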